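Question: what happens to the bonds in `c1ccc([CH2:9][S:2][S@:4](c2ccncc2)=[O:3])cc1>>c1cc([S:4][OH:3])ccn1.c1ccc([CH:9]=[S:2])cc1`, and what barrier does this step carry?

Answer: H9-O3 has to be made, and H9-C9 and S2-S4 have to be broken. As drawn, from left to right, this step is a syn elimination of a thiosulfinate over five centres, giving a thiocarbonyl compound and a sulfenic acid. The reactant is one molecule, and the atoms of these bonds lie along one chain: H9, C9, S2, S4 and O3 are linked in that order by drawn bonds. C9 is a methylene carbon; it bears a phenyl ring, H9, another hydrogen and S2. S2 has two neighbours, C9 and S4, and bears no further group. S4 is the drawn stereocentre: it bears S2, O3 and a pyridine ring, joined through the ring carbon opposite the nitrogen. O3 is doubly bonded to S4, has no other neighbour and carries no hydrogen. No atom of the drawing has a formal charge. Breaking S2-S4 divides the molecule into two products. In `[S:2]=[CH:9]c1ccccc1`, C9-S2 rises to a double bond; C9 now bears the phenyl ring, one hydrogen and S2, and S2 is terminal. In `[OH:3][S:4]c1ccncc1`, the former H9 stands on O3, O3 is singly bonded to S4, and S4 bears O3 and the pyridine ring, with its stereocentre gone.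

Both barriers start from the reactant at its lowest located minimum; B3LYP-D3(BJ)/def2-SVP is the level of geometries, harmonic frequencies and energies alike; the gas is ideal, 1 atm, 298.15 K; in this class one molecule passes through the saddle point. A Gibbs free energy of activation adds to the electronic barrier the changes in zero-point energy, thermal enthalpy and, times minus the temperature, entropy. This step's barrier is 14.1 kcal/mol in electronic energy and 11.0 kcal/mol in free energy: a correction of -3.1 kcal/mol. Counted over 96 of the class's steps, the correction has a median of -3.2 kcal/mol; the middle four fifths reach from -4.1 kcal/mol to -2.8 kcal/mol; the step told here lies inside that range. Once 3.2 kcal/mol was taken off, the electronic barrier came within the margin, 0.9 kcal/mol, of the barrier in free energy in at least four of five counted steps; estimate a further step likewise. Tried on this step: 14.1 kcal/mol with 3.2 kcal/mol taken off comes to 10.9 kcal/mol; the calculation gives 11.0 kcal/mol: 0.1 kcal/mol off, inside the margin. Oxidised sulfur needs a larger basis than def2-SVP. On the same geometries the more reliable ωB97M-V/def2-TZVP gives this step an electronic barrier of 26.2 kcal/mol.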